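`CO/[CH:3]=[CH:5]/[CH:8]=[CH:4]/C.N#C[CH:1]=[CH2:2]`

What does replacing the methoxy group on C3 with a cyano group do to the exo cycloaddition of these dienes with `C=CC#N`?

Both dienes carry a methyl group on C4 and the varied group on C3, and these two atoms are the ends of the diene: `CO/[CH:3]=[CH:5]/[CH:8]=[CH:4]/C` in the methoxy member and `C/[CH:4]=[CH:8]/[CH:5]=[CH:3]/C#N` in the cyano member. The partner, `N#C[CH:1]=[CH2:2]`, has its cyano group on C1 and a methylene end at C2. In both members the new bonds are C4-C2 and C3-C1, and the reacting atoms form a ring of six atoms on the exo path. C8-C5 rises to a double bond, while C4-C8, C5-C3 and C2-C1 drop to single bonds. The varied group sits directly on C3, an atom that gains a bond.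

The forecaster reasoned that the cyano group on C1 would leave the dienophile electron-poor and that the best partner would be an electron-rich diene. It thought that the methoxy group would donate through an oxygen lone pair and raise the donating orbital of the diene. The forecaster argued that a cyano group on C3 would withdraw density and widen the orbital gap to the dienophile. It concluded that the methoxy member should have the lower barrier, and it guessed how wide the gap would be.

Throughout, energies are given in electronic energy at ωB97M-V/def2-TZVP//B3LYP-D3(BJ)/def2-SVP in the gas phase, unless something else is named, and a barrier is counted from the separated molecules. On the order of the two members, the blind forecast that the methoxy member would have the lower barrier holds: the barrier in electronic energy above the separated molecules at ωB97M-V/def2-TZVP//B3LYP-D3(BJ)/def2-SVP in the gas phase for the cyano member, 21.1 kcal/mol, is higher than that for the methoxy member, 17.1 kcal/mol. The blind forecast of 6.0 kcal/mol for the gap by which the methoxy member would lie below the other, both barriers taken in electronic energy above the separated molecules at ωB97M-V/def2-TZVP//B3LYP-D3(BJ)/def2-SVP in the gas phase, came out 2.0 kcal/mol too large, which counts as a hit. In the calculation, the barrier in electronic energy above the separated molecules at ωB97M-V/def2-TZVP//B3LYP-D3(BJ)/def2-SVP in the gas phase of the cyano member lies 4.0 kcal/mol above that of the methoxy member. Beside this stands a second pair of barriers: the barrier in electronic energy above the separated molecules at B3LYP-D3(BJ)/def2-SVP in the gas phase for the cyano member, 14.8 kcal/mol, is higher than that for the methoxy member, 10.2 kcal/mol.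

The changed group stands on C3. The next bond to ask about is C3-C1. In the optimised structures, C3-C1 at the transition state of the methoxy member, 2.56 Å, is longer than that bond at the transition state of the cyano member, 2.43 Å. For how far each bond has come, the bond orders are of Wiberg's kind, in the IAO basis, at B3LYP-D3(BJ)/def2-SVP. The share of its change in bond order that C3-C1 has made at the transition state of the methoxy member, 22%, is smaller than that at the transition state of the cyano member, 28%.

The other forming bond is C4-C2, at the carbon that bears the methyl group. For this bond, C4-C2 at the transition state of the cyano member, 2.07 Å, is longer than that bond at the transition state of the methoxy member, 2.03 Å. The share of its change in bond order that C4-C2 has made at the transition state of the methoxy member, 48%, and that at the transition state of the cyano member, 46%, are about the same.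

Within the methoxy member, C4-C2 at the transition state of the methoxy member, 2.03 Å, is shorter than C3-C1, 2.56 Å, and at the transition state of the methoxy member, C4-C2 is further along than C3-C1. Within the cyano member, C3-C1 at the transition state of the cyano member, 2.43 Å, is longer than C4-C2, 2.07 Å. The transition state is early in both members.

The step closes the rings `CO[C@@H]1C=C[C@H](C)C[C@H]1C#N` and `C[C@@H]1C=C[C@H](C#N)[C@@H](C#N)C1`. At that end of the path, the reaction energy in electronic energy between the separate, relaxed molecules of the two sides at ωB97M-V/def2-TZVP//B3LYP-D3(BJ)/def2-SVP in the gas phase for the cyano member, -41.2 kcal/mol, is higher than that for the methoxy member, -42.4 kcal/mol.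

How does the barrier go with the C3-C1 distance at the transition state?

In this pair the lower barrier in electronic energy above the separated molecules at ωB97M-V/def2-TZVP//B3LYP-D3(BJ)/def2-SVP in the gas phase goes with the longer C3-C1 distance at the transition state.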